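A: On seeing `O=[c:7]1[o:6][c:8](-c2ccc(-c3cc(F)cc(F)c3)o2)[n:3][s:2]1>>O=[C:7]=[O:6].Fc1cc(F)cc(-c2ccc([C:8]#[N+:3][S-:2])o2)c1`, the forecaster thought of a ring falling apart. As drawn, from left to right, this step is a loss of carbon dioxide from a 1,3,4-oxathiazol-2-one to a nitrile sulfide.

B: Read me the drawing before we go on. What is joined to what?

A: The ring has five members. Going round it, we meet C7, O6, C8, N3 and S2, and S2 closes back onto C7. C7 also carries a doubly bonded oxygen. C8 carries a furan ring, and that furan carries a difluorophenyl group. C8-O6 and S2-C7 break, so C7 leaves with O6 and its other oxygen as carbon dioxide. On the right, C7-O6 is drawn as a double bond and C8-N3 as a triple bond, with formal charges on N3 and S2.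

B: What did the forecaster make of the barrier?

A: The forecaster reasoned that the furan ring would conjugate with the developing carbon-nitrogen triple bond and ease the barrier somewhat. The forecaster judged that the remote fluorines should have a small effect.

B: And the two breaking bonds?

A: The forecaster mistook C8-O6 for the weaker bond, which in the reactant is S2-C7, and reasoned that C8-O6 would be the more polarised bond. It reasoned that the furan ring would assist the stretching of that bond. The forecaster expected S2-C7 to start out longer and to keep the larger distance at the transition state.

B: What look did that give the transition state?

A: The forecaster pictured both bonds stretched appreciably with neither of them gone. The forecaster assumed a step close to thermoneutral in free energy, and it concluded that the transition state would be central.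

B: Then on to the calculation. What conventions apply to its energies?

A: Barriers are counted from the minimum at the reactant end of the path; unless something else is named they are given in free energy (low modes after Grimme, 1 M), in the gas phase, at ωB97M-V/def2-TZVP//B3LYP-D3(BJ)/def2-SVP.

B: How high is the climb?

A: The computed path has a barrier in free energy (low modes after Grimme, 1 M) above the minimum at the reactant end of the path at ωB97M-V/def2-TZVP//B3LYP-D3(BJ)/def2-SVP in the gas phase that comes to 40.7 kcal/mol. The blind forecast of 31.0 kcal/mol for the barrier in free energy (low modes after Grimme, 1 M) above the minimum at the reactant end of the path at ωB97M-V/def2-TZVP//B3LYP-D3(BJ)/def2-SVP in the gas phase was 9.7 kcal/mol too low.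

B: What lies at the far end, and what kind of path leads there?

A: Next comes a reaction energy in free energy (low modes after Grimme, 1 M) between the minima at the two ends of the path at ωB97M-V/def2-TZVP//B3LYP-D3(BJ)/def2-SVP in the gas phase that comes to 13.7 kcal/mol. At this level and between these minima, the step is more uphill than the nearly thermoneutral one that the forecaster assumed. The path runs in one stage, and the saddle point has a single imaginary frequency of 446i cm-1.

B: Take the carbon-oxygen bond of the ring now.

A: The optimised structures give C8-O6 measuring 1.37 Å at the reactant end of the path and C8-O6 measuring 2.02 Å at the transition state. The forecast of 1.90 Å for C8-O6 was 0.12 Å too short, which counts as a hit.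

B: Then the sulfur-carbon bond.

A: Here the computed geometries have S2-C7 measuring 1.79 Å at the reactant end of the path and S2-C7 measuring 2.23 Å at the transition state. The forecast of 2.40 Å for S2-C7 was 0.17 Å too long.

B: How far has the bonding itself changed?

A: Charges are IAO charges and bond orders are Wiberg bond orders in the IAO basis, at B3LYP-D3(BJ)/def2-SVP. The saddle point carries a bond order of 2.20 for C8-N3 at the transition state and a bond order of 1.55 for C7-O6. For the two breaking bonds, the bond order of S2-C7 at the transition state, 0.50, is larger than that of C8-O6, 0.28.

B: Do the charges on the atoms of the cut bond S2-C7 move?

A: The calculation has S2 with a charge of 0.36 e at the reactant end of the path and S2 with a charge of 0.10 e at the transition state. On the other atom of that bond it has C7 with a charge of 0.37 e at the reactant end of the path and C7 with a charge of 0.52 e at the transition state.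

B: What does the motion across the saddle point look like?

A: Of the stretching of the two breaking bonds in the imaginary mode, C8-O6 makes up 59%.

B: And the progress of each breaking bond?

A: C8-O6 stands at 73% of its change in bond order at the transition state, and S2-C7 stands at 52% of its change in bond order. On average the two breaking bonds stand at 62% of their change in bond order. C8-O6 is further along than S2-C7 at the transition state.

B: So what kind of transition state is this?

A: The blind forecast that the transition state would be central does not hold: this is a late transition state.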